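The reactant `C[C:4]([CH3:2])=[C:3](C)/[CH:6]=[N:5]/C1CC1` is a chain with methyl groups on its central carbons. C2 is a methyl carbon attached to C4 and carries H2, and C4 bears a second methyl group. C3 bears one methyl group and is joined to C6, which carries one hydrogen. The cyclopropyl group stands on N5. The step as drawn is `C[C:4]([CH3:2])=[C:3](C)/[CH:6]=[N:5]/C1CC1>>C[C:4](=[CH2:2])/[C:3](C)=[CH:6]\[NH:5]C1CC1`. As drawn, from left to right, this step is a [1,5] sigmatropic shift of hydrogen from a methyl group, cis to the imine carbon and facing the lone pair of nitrogen, to the nitrogen of a 1-azadiene, giving a dienamine. In the drawn structures, H2-N5 forms and H2-C2 breaks. C2-C4 rises to a double bond, C4-C3 drops to a single bond, C3-C6 rises to a double bond and C6-N5 drops to a single bond.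

The forecaster reasoned that the hydrogen would have to pass through a cyclic arrangement with the pi system partly disrupted. It reasoned that nitrogen as the receiving end should lower the cost somewhat, since its lone pair and electronegativity would stabilise partial negative charge there, though it was mistaken about the lone pair, which can accept a proton but does not itself stabilise negative charge. The methyl groups on C4 and C3 were expected to add a little stabilisation. The forecaster expected the step to be endothermic. The change from imine to enamine should cost energy, and the loss of alkene substitution should add to that. Diene conjugation and the donor nitrogen were expected to offset part of the cost.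

The first question is how high the saddle point stands. The level is ωB97M-V/def2-TZVP//B3LYP-D3(BJ)/def2-SVP in the gas phase, the energies are given in electronic energy and a barrier is counted from the reactant at its lowest located minimum, unless something else is named. The calculation gives a 32.5 kcal/mol barrier at ωB97M-V/def2-TZVP//B3LYP-D3(BJ)/def2-SVP in the gas phase, in electronic energy, above the reactant at its lowest located minimum. The blind forecast of 36.0 kcal/mol for the barrier in electronic energy above the reactant at its lowest located minimum at ωB97M-V/def2-TZVP//B3LYP-D3(BJ)/def2-SVP in the gas phase turned out 3.5 kcal/mol too high.

That figure is one of several for the same saddle point. With zero-point energy included, the step shows a 29.7 kcal/mol barrier at ωB97M-V/def2-TZVP//B3LYP-D3(BJ)/def2-SVP in the gas phase, in electronic energy with zero-point energy, above the reactant at its lowest located minimum. The enthalpy of activation is the enthalpy difference between the saddle point and the reactant, which adds zero-point and thermal energy to the electronic energy difference. Its value here is a 28.9 kcal/mol barrier at ωB97M-V/def2-TZVP//B3LYP-D3(BJ)/def2-SVP in the gas phase, in enthalpy, above the reactant at its lowest located minimum. The next kind of energy yields a 31.6 kcal/mol barrier at ωB97M-V/def2-TZVP//B3LYP-D3(BJ)/def2-SVP in the gas phase, in free energy (harmonic, 1 atm), above the reactant at its lowest located minimum. Treating the low modes after Grimme yields a 30.9 kcal/mol barrier at ωB97M-V/def2-TZVP//B3LYP-D3(BJ)/def2-SVP in the gas phase, in free energy (low modes after Grimme, 1 atm), above the reactant at its lowest located minimum. The standard state is the remaining choice, and the harmonic treatment then stands at a 31.6 kcal/mol barrier at ωB97M-V/def2-TZVP//B3LYP-D3(BJ)/def2-SVP in the gas phase, in free energy (harmonic, 1 M), above the reactant at its lowest located minimum. The treatment of low modes after Grimme stands at a 30.9 kcal/mol barrier at ωB97M-V/def2-TZVP//B3LYP-D3(BJ)/def2-SVP in the gas phase, in free energy (low modes after Grimme, 1 M), above the reactant at its lowest located minimum.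

The geometries can stay fixed while the level changes. One set of structures, the saddle point and the minima on both sides as optimised at B3LYP-D3(BJ)/def2-SVP, gives a barrier in electronic energy above the reactant at its lowest located minimum in the gas phase of 28.6 kcal/mol at B3LYP-D3(BJ)/def2-SVP, 30.6 kcal/mol at B3LYP-D3(BJ)/def2-TZVP, 33.8 kcal/mol at M06-2X/6-31G(d), 27.0 kcal/mol at PBE0-D3(BJ)/def2-SVP and 32.5 kcal/mol at ωB97M-V/def2-TZVP. Measured against the level of the geometries, in electronic energy in the gas phase, the change from B3LYP-D3(BJ)/def2-SVP to B3LYP-D3(BJ)/def2-TZVP//B3LYP-D3(BJ)/def2-SVP raises the barrier, counted from the reactant at its lowest located minimum, by 2.0 kcal/mol. Next, in electronic energy in the gas phase, the change from B3LYP-D3(BJ)/def2-SVP to M06-2X/6-31G(d)//B3LYP-D3(BJ)/def2-SVP raises the barrier, counted from the reactant at its lowest located minimum, by 5.2 kcal/mol. Finally, in electronic energy in the gas phase, the change from B3LYP-D3(BJ)/def2-SVP to PBE0-D3(BJ)/def2-SVP//B3LYP-D3(BJ)/def2-SVP lowers the barrier, counted from the reactant at its lowest located minimum, by 1.6 kcal/mol.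

Continuum solvent closes the comparison. The barrier, counted from the reactant at its lowest located minimum, moves by 0.8 kcal/mol on the way from the gas phase into a conductor-like polarizable continuum model of acetonitrile, at B3LYP-D3(BJ)/def2-SVP, in electronic energy: the two values count as about the same, and the barrier, counted from the reactant at its lowest located minimum, moves by 0.8 kcal/mol on the way from the gas phase into the SMD (solvation model based on density) continuum model of acetonitrile, at B3LYP-D3(BJ)/def2-SVP, in electronic energy: the two values count as about the same. Likewise, the barrier, counted from the reactant at its lowest located minimum, moves by 0.4 kcal/mol on the way from the gas phase into a conductor-like polarizable continuum model of toluene, at B3LYP-D3(BJ)/def2-SVP, in electronic energy: the two values count as about the same, and the barrier, counted from the reactant at its lowest located minimum, moves by 0.3 kcal/mol on the way from the gas phase into the SMD (solvation model based on density) continuum model of toluene, at B3LYP-D3(BJ)/def2-SVP, in electronic energy: the two values count as about the same.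

The step leads to `C=C(C)/C(C)=C\NC1CC1`. The calculation arrives at a reaction energy of 5.3 kcal/mol at ωB97M-V/def2-TZVP//B3LYP-D3(BJ)/def2-SVP in the gas phase, in electronic energy, between the reactant and the product, each at its lowest located minimum. The blind forecast of 7.0 kcal/mol for the reaction energy in electronic energy between the reactant and the product, each at its lowest located minimum at ωB97M-V/def2-TZVP//B3LYP-D3(BJ)/def2-SVP in the gas phase turned out 1.7 kcal/mol too high, which counts as a hit. The path yields a reaction energy of 2.0 kcal/mol at ωB97M-V/def2-TZVP//B3LYP-D3(BJ)/def2-SVP in the gas phase, in electronic energy, between the minima at the two ends of the path. It also yields a reaction energy of 3.1 kcal/mol at B3LYP-D3(BJ)/def2-SVP in the gas phase, in electronic energy, between the minima at the two ends of the path.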